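In `O=[N+]([O-])c1cccc(-c2cc[c:5](-[c:8]3[n:7][o:1][c:2](=O)[o:9]3)cc2)c1>>O=[C:2]=[O:1].O=[N+]([O-])c1cccc(-c2cc[c:5]([N:7]=[C:8]=[O:9])cc2)c1`, C5 of a benzene ring is bonded to C8 of a five-membered ring, and C8 carries N7 and O9 as its two ring neighbours.

The step drawn here, read from left to right, is a loss of carbon dioxide from a dioxazolone to an isocyanate (the Lossen type).

What does the reactant `O=[c:2]1[o:1][n:7][c:8](-[c:5]2ccc(-c3cccc([N+](=O)[O-])c3)cc2)[o:9]1` hold in its ring? The ring runs from C8 to N7, on to O1 and C2, then to O9 and back to C8. As drawn, C8 is double-bonded to N7, and N7 is singly bonded to O1. C2 stands between O1 and O9 and carries a carbonyl oxygen outside the ring. That carbonyl oxygen has no label, and no ring atom bears a hydrogen.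

What lies beyond C5? The two ring carbons next to C5 each bear a hydrogen. The carbon para to C5 carries a second benzene ring, and this ring has a nitro group meta to the link between the two rings. Both benzene rings and the nitro group appear unchanged on each side of the arrow.

Which bonds break and which form? Three bonds break: C5-C8, N7-O1 and C2-O9. One bond forms: C5-N7. Two others change their order: C8-O9 rises to a double bond, and O1-C2 rises to a double bond.

What is new on the right? The five-membered ring is gone. C2 now has two double bonds to oxygen, one to O1 and one to the former carbonyl oxygen, in `O=C=O`. In `[O:9]=[C:8]=[N:7][c:5]1ccc(-c2cccc([N+](=O)[O-])c2)cc1`, the aryl group stands on N7, and C8 bears only N7 and O9.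

Counted from the reactant at its lowest located minimum: electronic energies, gas phase, geometries from B3LYP-D3(BJ)/def2-SVP throughout.

At B3LYP-D3(BJ)/def2-SVP this step's barrier is 42.3 kcal/mol, at B3LYP-D3(BJ)/def2-TZVP 37.8 kcal/mol: a move by -4.5 kcal/mol.

In its class, 132 steps computed alike, the same change comes to -3.9 kcal/mol in the median and to between -4.5 kcal/mol and -3.1 kcal/mol in eight of ten: this step lies at the lower edge of that span.

For a next step of this class computed alike: add the class's median to the barrier at B3LYP-D3(BJ)/def2-SVP and allow for 0.8 kcal/mol: so near the sum came to the barrier at B3LYP-D3(BJ)/def2-TZVP in eight of ten or more of these steps.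

For this step too the sum came within the allowance: 38.4 kcal/mol, 0.6 kcal/mol from its barrier at B3LYP-D3(BJ)/def2-TZVP. B3LYP-D3(BJ)/def2-TZVP puts this step's barrier too low: on the same geometries ωB97M-V/def2-TZVP gives 45.0 kcal/mol.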